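`Fc1ccccc1[C:6]#[N+:8][CH-:7]/[CH:4]=[CH:2]\[CH3:9]`

H9-C6 has to be made and H9-C9 has to be broken in this reaction: `Fc1ccccc1[C:6]#[N+:8][CH-:7]/[CH:4]=[CH:2]\[CH3:9]>>Fc1ccccc1/[CH:6]=[N:8]/[CH:7]=[CH:4]\[CH:2]=[CH2:9]`. The step drawn here, read from left to right, is a [1,6] shift of hydrogen from a methyl group, cis to the dipole on the far carbon of the vinyl group, to the nitrile carbon of a C-vinyl nitrile ylide, giving a 2-azatriene. The starting molecule is an open chain. C6 carries an ortho-fluorophenyl ring and is triply bonded to N8, which bears a formal positive charge. N8 is singly bonded to C7, a carbon with one hydrogen and a formal negative charge. From C7 the chain runs on to C4, which is double-bonded to C2, and C2 carries the methyl carbon C9, the holder of H9 and two other hydrogens. C7 and C9 stand cis across that double bond as drawn. The product has no formal charges. The former H9 now sits on C6, which also bears the ring and a double bond to N8, with the ring and C7 trans across it. C4-C7 rises to a double bond, C9-C2 rises to a double bond, and C2-C4 drops to a single bond. C9 is left as a terminal methylene carbon with two hydrogens. On geometries from B3LYP-D3(BJ)/def2-SVP throughout: electronic energies in the gas phase, with barriers from the reactant at its lowest located minimum. From B3LYP/def2-SVP to B3LYP-D3(BJ)/def2-SVP this step's barrier goes from 14.4 kcal/mol to 11.6 kcal/mol: by -2.8 kcal/mol. The moves of 166 steps computed alike in its class have the median -1.9 kcal/mol; the middle eight tenths reach from -3.2 kcal/mol to -0.7 kcal/mol: this step lies inside that span. The barrier at B3LYP-D3(BJ)/def2-SVP of a next step computed alike is estimated by its barrier at B3LYP/def2-SVP with the class's median added, give or take 1.3 kcal/mol: eight of ten or more of the counted steps lay inside. Taken as it is, this step's barrier at B3LYP/def2-SVP misses the one at B3LYP-D3(BJ)/def2-SVP by 2.8 kcal/mol; adding the median gives 12.5 kcal/mol and leaves 0.9 kcal/mol: within the allowance. None of the 166 steps counted is this step.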